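What the forecaster had in front of it was the drawn reaction, the list of bonds that change, the level and the medium, and what it lacked was every number of the calculation. The step as drawn is `CCOC(=O)[C:5](/[CH:1]=[CH:6]/COC[CH:7]=[CH2:8])=[CH2:9]>>CCOC(=O)[C:5]1=[CH:1][C@@H:6]2COC[C@@H:7]2[CH2:8][CH2:9]1`. As drawn, from left to right, this step is an intramolecular Diels-Alder reaction.

Reading the left side of that drawing from one end of the chain, the methylene carbon C9 is double-bonded to C5, which carries the ester group. C5 is joined to C1, and C1 is double-bonded to C6, so the four carbons C9, C5, C1 and C6 make up the diene. From C6 a short arm runs through a methylene group, the ether oxygen and a second methylene group to C7, and C7 is double-bonded to the terminal carbon C8.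

Two bonds form, C6-C7 and C9-C8. C1-C5 rises to a double bond, while C6-C1, C5-C9 and C7-C8 each drop to a single bond. On the right side of the drawing stands a six-membered ring of C5, C1, C6, C7, C8 and C9. A five-membered ring holding the oxygen shares the C6-C7 bond with it. The ester group stays on C5 throughout, and the oxygen takes no part in the bonds that change. The ring fusion on this path is cis.

The drawing gives no height and no distance, so those had to come from reasoning. From these structures the forecaster reasoned that the ester group on C5 would activate the diene only modestly. It thought the alkene C7-C8 had no activating group of its own. It expected a barrier of the ordinary thermal kind, eased somewhat because the reacting ends already share one chain. The forecaster reasoned that the short tether would hold C6 and C7 close, so C6-C7 should be the shorter of the new bonds at the transition state. The outer bond C9-C8 between the remote ends should stay longer. The forecaster expected the transition state to be central, roughly midway between reactant and product in bond order.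

Now to the calculation, and to energies. Unless the sentence names something else, read every energy as electronic energy at ωB97M-V/def2-TZVP on geometries from B3LYP-D3(BJ)/def2-SVP in the gas phase and every barrier as measured from the minimum at the reactant end of the path. Start with the medium around the molecule. Going from the gas phase to the SMD (solvation model based on density) continuum model of acetonitrile at B3LYP-D3(BJ)/def2-SVP, in electronic energy, lowers the barrier, counted from the reactant at its lowest located minimum, by 1.4 kcal/mol. Going from the gas phase to the SMD (solvation model based on density) continuum model of toluene at B3LYP-D3(BJ)/def2-SVP, in electronic energy, moves the barrier, counted from the reactant at its lowest located minimum, by 0.8 kcal/mol: the two values count as about the same. Now the height of the climb itself, taken across several methods. On the geometries optimised at B3LYP-D3(BJ)/def2-SVP, the saddle point's and those of the minima on both sides, the barrier in electronic energy above the minimum at the reactant end of the path in the gas phase comes to 14.8 kcal/mol at B3LYP-D3(BJ)/def2-SVP, 18.5 kcal/mol at B3LYP/6-31G(d), 19.4 kcal/mol at M06-2X/def2-TZVP, 20.3 kcal/mol at ωB97X-D/6-311+G(d,p) and 20.0 kcal/mol at ωB97M-V/def2-TZVP. The blind forecast of 26.0 kcal/mol for the barrier in electronic energy above the minimum at the reactant end of the path at ωB97M-V/def2-TZVP//B3LYP-D3(BJ)/def2-SVP in the gas phase turned out 6.0 kcal/mol too high. For the step as a whole the calculation arrives at a reaction energy of -45.0 kcal/mol between the minima at the two ends of the path, in electronic energy at ωB97M-V/def2-TZVP//B3LYP-D3(BJ)/def2-SVP in the gas phase.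

Next comes the geometry, starting on the side of the tether. The finished ring has C6-C7 measuring 1.55 Å at the product end of the path. The optimised saddle point has C6-C7 measuring 2.37 Å at the transition state. The forecast of 2.20 Å for C6-C7 turned out 0.17 Å too short.

Now the outer side of the new ring. Here the finished ring has C9-C8 measuring 1.53 Å at the product end of the path. The optimised geometry of the saddle point shows C9-C8 measuring 2.18 Å at the transition state. The forecast of 2.32 Å for C9-C8 turned out 0.14 Å too long, which counts as a hit. But the forecast that C6-C7 would be the shorter of the new bonds at the transition state does not hold: C9-C8 is the shorter.

The electrons are the remaining question. Bond orders are Wiberg bond orders in the IAO basis and charges are IAO charges, at B3LYP-D3(BJ)/def2-SVP. The methylene end of the diene carries a charge of -0.25 e on C9 at the reactant end of the path and a charge of -0.22 e on C9 at the transition state. The methylene end of the alkene carries a charge of -0.29 e on C8 at the reactant end of the path and a charge of -0.27 e on C8 at the transition state.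

Then the bonds themselves. The two new contacts show a bond order of 0.26 for C6-C7 and a bond order of 0.39 for C9-C8. The old framework shows a bond order of 1.30 for C1-C5 and a bond order of 1.56 for C6-C1. Its other two bonds stand at a bond order of 1.44 for C5-C9 and a bond order of 1.55 for C7-C8.

How far have the two new bonds come? C6-C7 stands at 26% of its change in bond order, and C9-C8 stands at 38% of its change in bond order. The two forming bonds have made 32% of their change in bond order on average. The blind forecast that the transition state would be central does not hold: the saddle point is early.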